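`C=CC[N+:3](=[CH2:5])[O-:4].CC[C:8](C)=[CH2:2]`

Five atoms make up the ring in which the bonds change: C5, N3 and O4 of one partner, C2 and C8 of the other. The reaction as drawn is `C=CC[N+:3](=[CH2:5])[O-:4].CC[C:8](C)=[CH2:2]>>C=CC[N:3]1[CH2:5][CH2:2][C@:8](C)(CC)[O:4]1`. As drawn, from left to right, this step is a 1,3-dipolar cycloaddition of a nitrone to an alkene. In `C=CC[N+:3](=[CH2:5])[O-:4]`, N3 carries the formal positive charge and an allyl group, O4 carries the formal negative charge, and C5 is a methylene end joined to N3 by a double bond. The atoms C5, N3 and O4 thus form a three-atom unit with C5 and O4 as its two ends. In `[CH2:2]=[C:8](C)CC`, C2 is the methylene end of the carbon-carbon double bond, and C8 bears a methyl and an ethyl group. Each end of the three-atom unit finds its own alkene carbon, C5 at C2 and O4 at C8. Two bonds form, C5-C2 and O4-C8. C5-N3 drops to a single bond, and C2-C8 drops to a single bond. The drawn product `C=CC[N:3]1[CH2:5][CH2:2][C@:8](C)(CC)[O:4]1` holds a five-membered ring of one nitrogen, one oxygen and three carbons, with no formal charge left on any of them. The allyl group on N3 and the methyl and ethyl groups on C8 stand in the product as they stand in the reactants. The transition state is endo, with the methyl group on C8 as the reference group.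

Energies and bond orders now come in. The level is B3LYP-D3(BJ)/def2-SVP in the gas phase, the energies are given in electronic energy and a barrier is counted from the complex of the two partners, unless something else is named. By bond order is meant the Wiberg bond order in the IAO basis, by charge the IAO charge. The path runs in one stage. The atoms to watch are C5 and C2 on one side, O4 and C8 on the other: the point at 1% of the stretch of the path in which the bonds change has an electronic energy at B3LYP-D3(BJ)/def2-SVP in the gas phase of 6.5 kcal/mol above the complex of the two partners, with 2.78 Å for C5-C2 (bond order 0.05), 2.60 Å for O4-C8 (0.05).

Where does the transition state lie? The transition state is reached at 46% of the stretch of the path in which the bonds change. How high does it stand? The calculation finds a 15.7 kcal/mol barrier at B3LYP-D3(BJ)/def2-SVP in the gas phase, in electronic energy, above the complex of the two partners. Beside it stands a 19.4 kcal/mol barrier at ωB97M-V/def2-TZVP//B3LYP-D3(BJ)/def2-SVP in the gas phase, in electronic energy, above the complex of the two partners. How far have the forming bonds come at the transition state? Early or late is judged here by the bond orders: on average the two forming bonds have come 36% of their way at the transition state (early under 40%, late over 60%), which makes it early; the place on the way, in per cent of the stretch, is a second measure.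

How long are C5-C2 and O4-C8 once the stretch is complete? The point at 100% of the stretch of the path in which the bonds change has an electronic energy at B3LYP-D3(BJ)/def2-SVP in the gas phase of 17.4 kcal/mol below the complex of the two partners, with 1.56 Å for C5-C2 (bond order 0.98), 1.56 Å for O4-C8 (0.85). At 100% of that stretch the path is not yet at its end: the energy there lies 6.6 kcal/mol above the minimum at the product end of the path. For the step as a whole, the calculation gives a -24.0 kcal/mol reaction energy at B3LYP-D3(BJ)/def2-SVP in the gas phase, in electronic energy, between the minima at the two ends of the path.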